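In `c1ccc([CH:3]=[N+:5]=[N-:1])cc1.C[C:8](C)=[S:2]>>C[C:8]1(C)[N:1]=[N:5][C@H:3](c2ccccc2)[S:2]1` two bonds have to be made, C3-S2 and N1-C8, and two double bonds have to give way: C3-N5 and S2-C8 each drop to a single bond. As drawn, from left to right, this step is a 1,3-dipolar cycloaddition of a diazo compound to a thiocarbonyl group. The diazo partner is phenyldiazomethane, `[N-:1]=[N+:5]=[CH:3]c1ccccc1`, a chain of three atoms, C3, N5 and N1, with the positive formal charge on N5 and the negative one on N1. C3 is the carbon end of that chain and carries one hydrogen and a phenyl ring. N1 is the bare terminal nitrogen, with no substituent. The other partner is thioacetone, `C[C:8](C)=[S:2]`. Its C8 carries two methyl groups, and its S2 is bonded to C8 alone. What is new in `C[C:8]1(C)[N:1]=[N:5][C@H:3](c2ccccc2)[S:2]1` is a neutral five-membered ring of C3, N5, N1, C8 and S2, with both formal charges gone. C3 now bears hydrogen, phenyl, S2 and N5, and is a stereocentre as drawn. C8 now bears its two methyl groups, N1 and S2. The geometries come from B3LYP-D3(BJ)/def2-SVP; the barriers, electronic energies in the gas phase, count from the separated molecules. Between B3LYP-D3(BJ)/def2-SVP and ωB97M-V/def2-TZVP this step's barrier moves by +3.4 kcal/mol: from 2.6 kcal/mol to 6.0 kcal/mol. That move has a median of +4.2 kcal/mol in its class (41 steps computed alike) and runs from +3.2 kcal/mol to +5.0 kcal/mol in eight of ten: this step lies inside that span. The barrier at B3LYP-D3(BJ)/def2-SVP with the class's median added came within 1.0 kcal/mol of the barrier at ωB97M-V/def2-TZVP in eight of ten or more of these steps: allow for as much on a next step of the class. This step's own barriers, 2.6 kcal/mol at B3LYP-D3(BJ)/def2-SVP and 6.0 kcal/mol at ωB97M-V/def2-TZVP, differ by 3.4 kcal/mol; adding the median gives 6.8 kcal/mol and leaves 0.8 kcal/mol: within the allowance. This step belongs to the 41 steps counted.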